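What does this ring turn into when it gives up its two nitrogen atoms, and what sits at the carbons that lose them?

The step as drawn is `Br[C:2]1=[CH:3][C@@H:1](c2ccccc2)[N:5]=[N:6][CH2:8]1>>Br[C:2](/[CH:3]=[CH:1]\c1ccccc1)=[CH2:8].[N:5]#[N:6]`.

As drawn, from left to right, this step is a retro-Diels-Alder loss of dinitrogen from a 3,6-dihydropyridazine to a diene.

Start at the two carbons bonded to nitrogen. C1, bonded to N5, carries a phenyl group and one hydrogen and is a stereocentre. C8, bonded to N6, is a methylene group. Next to C8 stands C2, which carries the bromine atom, and next to C1 stands C3, with one hydrogen. These atoms and the two nitrogens make up the single molecule on the left, a six-membered ring with a double bond in C3-C2 and another in N6-N5.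

On the right stand two molecules. One is dinitrogen, built from N5 and N6, and N6-N5 rises to a triple bond. The other is an open chain of four carbons, C8, C2, C3 and C1, with the bromine atom on C2 and the phenyl group on C1. C1-N5 and C8-N6 are gone, and no two atoms that were apart become bonded. C2-C8 rises to a double bond, C1-C3 rises to a double bond, and C3-C2 drops to a single bond. Across C1-C3, the phenyl group and C2 are drawn cis, and C1 is no longer a stereocentre.

By reaction energy is meant the difference between the separate, relaxed molecules of the two sides; only the level of the energy changes: the geometries are those of B3LYP-D3(BJ)/def2-SVP; electronic energies in the gas phase are used throughout.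

This step's reaction energy is -37.5 kcal/mol at M06-2X/def2-TZVP and -36.3 kcal/mol at ωB97M-V/def2-TZVP, a shift of +1.2 kcal/mol.

Over 345 counted steps of this class, the shift has its median at +1.1 kcal/mol; +0.6 kcal/mol to +1.8 kcal/mol holds eight of ten; this step, one of those counted, lies inside that span.

With a further step of this class in hand, its reaction energy at M06-2X/def2-TZVP plus 1.1 kcal/mol stands for the one at ωB97M-V/def2-TZVP, with a margin of 0.7 kcal/mol (how far the span above reaches from its median); the margin tells how well the one level can stand in for the other in this class, not how accurate either is.

Applied to this step, the rule turns -37.5 kcal/mol into -36.4 kcal/mol (plus 1.1 kcal/mol); the calculation at ωB97M-V/def2-TZVP has -36.3 kcal/mol, a gap of 0.1 kcal/mol, inside the margin.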